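Start with what the drawing allows: `CO[C@@H:3]1[CH2:5][N:7]1[N:4]=O>>CO[CH:3]=[CH2:5].O=[N+:4]=[N-:7]`. The left side holds a three-membered ring. Its atoms are C3, C5 and N7. C3 carries a methoxy group and one hydrogen, C5 is a plain methylene, and N7 carries the nitroso group through N4. As drawn, from left to right, this step is a cheletropic loss of nitrous oxide from an N-nitrosoaziridine.

Two bonds have to break, C3-N7 and C5-N7, and both of them tie N7 to the carbons of the ring. On the right side the two carbons stand alone as a pair, and C3-C5 rises to a double bond. N7 stays with N4 and its oxygen, and N7-N4 rises to a double bond. The drawing ends there. It leaves several things open. Do the two bonds go in a single passage, or does the path stop at an intermediate on the way? The path has a single stage.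

That leaves the sequence inside this passage, and it has to be settled with a measure of bonding. By bond order is meant the Wiberg bond order in the IAO basis, by charge the IAO charge, at B3LYP-D3(BJ)/def2-SVP. Which ring bond moves off its starting value ahead of the other? Along the path C3-N7 changes before C5-N7.

How far apart are the atoms by the saddle point? The ring begins with a C3-N7 distance of 1.44 Å at the reactant end of the path and a C5-N7 distance of 1.45 Å. The optimised saddle point has lengths of 1.99 Å for C3-N7 and 1.54 Å for C5-N7 at the transition state. A distance alone can mislead, so what bonding remains in each? The bond order of C5-N7 at the transition state, 0.84, is larger than that of C3-N7, 0.36. C3-N7 has made 60% of its change in bond order at the transition state, while C5-N7 has made 12% of its change in bond order. And where does that place the saddle point between the two ends? The two breaking bonds have made 36% of their change in bond order on average, and the transition state is early.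

What of the two bonds that gain order? Beside the ring bonds stand a bond order of 1.12 for C3-C5 at the transition state and a bond order of 1.41 for N7-N4. Which motion carries the system across? The saddle point has a single imaginary frequency of 290i cm-1, and of the stretching of the two breaking bonds in the imaginary mode, C3-N7 makes up 92%.

Does the opening bond shift charge onto N7? That atom holds -0.17 e on N7 at the reactant end of the path and then -0.30 e on N7 at the transition state.

How high is the climb, and can one functional be trusted with it? Barriers are counted from the minimum at the reactant end of the path; unless something else is named they are given in free energy (low modes after Grimme, 1 M), in the gas phase, at ωB97M-V/def2-TZVP//B3LYP-D3(BJ)/def2-SVP. On the geometries optimised at B3LYP-D3(BJ)/def2-SVP, the saddle point's and those of the minima on both sides, the barrier in free energy (low modes after Grimme, 1 M) above the minimum at the reactant end of the path in the gas phase comes to 13.6 kcal/mol at B3LYP-D3(BJ)/def2-SVP, 17.2 kcal/mol at M06-2X/6-311+G(d,p), 14.6 kcal/mol at PBE0-D3(BJ)/def2-TZVP, 15.6 kcal/mol at ωB97X-D/def2-TZVP and 15.6 kcal/mol at ωB97M-V/def2-TZVP.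

Does a surrounding medium alter the picture? Going from the gas phase to the SMD (solvation model based on density) continuum model of acetonitrile at B3LYP-D3(BJ)/def2-SVP, in electronic energy, lowers the barrier, counted from the reactant at its lowest located minimum, by 4.8 kcal/mol. For the other medium, going from the gas phase to the SMD (solvation model based on density) continuum model of toluene at B3LYP-D3(BJ)/def2-SVP, in electronic energy, lowers the barrier, counted from the reactant at its lowest located minimum, by 1.5 kcal/mol.

One question remains: where does the step end? The path closes with a -30.8 kcal/mol reaction energy in free energy (low modes after Grimme, 1 M) between the minima at the two ends of the path at ωB97M-V/def2-TZVP//B3LYP-D3(BJ)/def2-SVP in the gas phase.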